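The forecaster thought at once of a hydrogen hopping between two carbons with one carbon between them. I want to retrace that before I look at any number.

I draw the step for myself: `C[C@@H:6](O)[C:9](N)=[C:2]=O>>C/[C:6](O)=[C:9](\N)[CH:2]=O`. The reactant is `C[C@@H:6](O)[C:9](N)=[C:2]=O`. H6 sits on C6. C6 also bears a methyl group and a hydroxyl group. C9 bears the amino group and is doubly bonded to C2. C2 is doubly bonded to oxygen. The product is `C/[C:6](O)=[C:9](\N)[CH:2]=O`. There the former H6 sits on C2. I tick off the bonds. C6-H6 breaks. C2-H6 forms. C6-C9 rises to a double bond. C9-C2 drops to a single bond. The reacting atoms C6, H6, C2 and C9 make a ring of four atoms at the transition state.

Now the forecaster's argument on the barrier. The forecaster reasoned that a ring of four atoms gives poor overlap and should cost a great deal. It thought two features would soften that cost. The forecaster pictured C2 as an electrophilic carbon that would accept a hydride-like hydrogen willingly. The forecaster argued that the hydroxyl group and the amino group would enrich the carbon framework in electrons, so the hydrogen could shift with partial hydride character. The barrier was therefore expected to lie below that of a purely hydrocarbon shift.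

Next its argument on the geometry. The forecaster judged that the product should lie far below the reactant, since the cumulated double bonds would be given up and a conjugated system would be gained. The forecaster concluded that the transition state should be early. C6-H6 was expected to be only moderately stretched, and C2-H6 was expected to be still long.

That is the forecast. I commit to it and turn to the calculation, geometry first.

The saddle point shows lengths of 1.59 Å for C6-H6 and 1.34 Å for C2-H6 at the transition state. I set the two side by side: C6-H6 at the transition state, 1.59 Å, is longer than C2-H6, 1.34 Å.

I want bond orders next, and a definition goes with them: by bond order is meant the Wiberg bond order in the IAO basis, by charge the IAO charge, at B3LYP-D3(BJ)/def2-SVP on the data set's geometries. For the two bonds to hydrogen the calculation gives a C6-H6 bond order of 0.34 at the transition state and a C2-H6 bond order of 0.51. For the carbon skeleton it gives a C9-C2 bond order of 1.43 and a C6-C9 bond order of 1.09. On how much of each change is done: C6-H6 stands at 63% of its change in bond order, and C2-H6 stands at 56% of its change in bond order. As one figure: on average the two forming and breaking bonds stand at 59% of their change in bond order.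

The hydride idea makes me ask about charges. The calculation gives a charge of 0.04 e on H6, with a charge of 0.24 e on C2 and a charge of 0.28 e on C6.

Now the energies. A convention comes before them: the level is B3LYP-D3/TZVP in the gas phase and the energies are given in electronic energy, unless something else is named; a barrier is counted from the reactant as the data set optimised it on its own. The energies are the RGD1 data set's own, at B3LYP-D3/TZVP; the set assigned the saddle point to this reaction with a trained classifier and reports no path followed from it at a DFT level; bond orders and charges are ours, at B3LYP-D3(BJ)/def2-SVP on the data set's geometries. The data set lists this step in the opposite direction: the side told here as the reactant is the one that it lists as the product, and the barrier told here is counted from the data set's own energies of the saddle point and of that side.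

How high is the climb? The calculation gives a barrier of 49.4 kcal/mol in electronic energy at B3LYP-D3/TZVP in the gas phase (above the reactant as the data set optimised it on its own). What does the step yield overall? The calculation gives a reaction energy of -16.0 kcal/mol in electronic energy at B3LYP-D3/TZVP in the gas phase (between the molecules of the two sides, each as the data set optimised it on its own). For the back reaction it gives a reverse barrier of 65.3 kcal/mol in electronic energy at B3LYP-D3/TZVP in the gas phase (above the product as the data set optimised it on its own).

I go through the verdicts one at a time. On the barrier: the blind forecast of 36.0 kcal/mol for the barrier in electronic energy at B3LYP-D3/TZVP in the gas phase (above the reactant as the data set optimised it on its own) came out 13.4 kcal/mol too low. On the breaking bond: the blind forecast of 1.32 Å for C6-H6 at the transition state came out 0.27 Å too short. On the forming bond: the forecast of 1.50 Å for C2-H6 came out 0.16 Å too long. On the position of the saddle point: the blind forecast that the transition state would be early does not hold: the saddle point is central.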